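At the reactant end of the path, before any bond has started to change, the complex holds two intact molecules. The reaction as drawn is `O=C(C(F)(F)F)[C:1]1=[CH:9][CH2:13][CH2:10][CH:7]=[CH:3]1.N#C/[CH:4]=[CH:8]\C#N>>O=C(C(F)(F)F)[c:1]1[cH:9][cH:13][cH:10][cH:7][cH:3]1.N#C[CH2:4][CH2:8]C#N`. The step drawn here, read from left to right, is a transfer of two hydrogens from a dihydroarene to an alkene, drawn as one step.

The dihydroarene is `O=C(C(F)(F)F)[C:1]1=[CH:9][CH2:13][CH2:10][CH:7]=[CH:3]1`. Its six-membered carbon ring runs through C1, C9, C13, C10, C7 and C3. C1-C9 and C7-C3 are drawn as double bonds, and the two are conjugated. C13 and C10 are adjacent methylene carbons, the two saturated members of the ring. Each of them bears two hydrogens, and one of each pair is transferred: H13 on C13 and H10 on C10. C9, C7 and C3 each bear one hydrogen. C1 bears the ring's one substituent, a trifluoroacetyl group, whose carbonyl carbon is bonded directly to C1 and also carries the trifluoromethyl group. C1 is bonded to C9, and C9 is bonded to C13, so this group stands on the ring atom two bonds from C13. C1 lies three bonds from C10 along either way round the ring. The neighbours of the methylene carbons are thus C9 on the side of C13 and C7 on the side of C10, both plain ring carbons with one hydrogen each.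

The alkene is `N#C/[CH:4]=[CH:8]\C#N`, maleonitrile, with its two cyano groups cis as drawn. The double bond is C4-C8. Each of these two carbons bears one hydrogen and one cyano group, so a cyano group sits directly on each atom that receives a hydrogen.

Two bonds break, H13-C13 and C10-H10, and two bonds form, H13-C4 and H10-C8. H13 thus passes from C13 to C4, and H10 passes from C10 to C8. C4-C8 drops to a single bond, which gives succinonitrile, `N#CCCC#N`. In the ring, C13-C10, C13-C9, C10-C7 and C1-C3 gain double-bond character, while C7-C3 and C1-C9 give up the double bonds drawn in the reactant. The ring ends as the benzene ring of `O=C([c:1]1[cH:9][cH:13][cH:10][cH:7][cH:3]1)C(F)(F)F`, with the trifluoroacetyl group still on C1.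

Energies are electronic, at B3LYP-D3(BJ)/def2-SVP in the gas phase, counted from the complex of the two partners; how far a bond has come means the share made of its change in Wiberg bond order between the path's two ends. 27.5 kcal/mol is the barrier, -38.7 kcal/mol the reaction energy. The saddle point in numbers: H13-C4 1.46 Å (bond order 0.38), H10-C8 1.51 Å (bond order 0.34), H13-C13 1.32 Å (bond order 0.51) and C10-H10 1.28 Å (bond order 0.57). On the mean the four forming and breaking bonds have come 41% of their way at the saddle point; the 33 steps of its class computed alike show a median of 40%, eight of ten between 39% and 41%: this step lies at the upper edge of that span, within a point of its end. Up to a reaction energy of -39.0 kcal/mol, their median, these steps make up the more downhill half, with saddle points at a median of 40%; the other half at 41%: within a point of each other: in this class the two halves do not part; this step is of the less downhill half. Three classes, computed alike and ordered by their median reaction energies, each with that median and, behind it, the median of how far the bonds have come at its saddle points: this step's class, 33 steps: -39.0 kcal/mol, 40%; a six-electron ring closure of a dienylketene to a cyclohexa-2,4-dienone, 118 steps: -28.6 kcal/mol, 27%; a [1,7]-sigmatropic hydrogen shift, 344 steps: -0.8 kcal/mol, 50%. On a next step of this step's class allow for one point to either side of the class's median: eight of ten or more of its steps lie within that. B3LYP-D3(BJ)/def2-SVP puts this step's barrier too low: on the same geometries ωB97M-V/def2-TZVP gives 36.2 kcal/mol.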